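I start with what is drawn. The reactant is `[H]/[O+:1]=[C-:8]\[CH2:5][C:4](N)=O`. C8 has only two neighbours: the hydroxyl oxygen O1 and the methylene carbon C5. C5 in turn carries C4, the carbonyl carbon of the amide group. The product is `N[C:4](=O)[C:8]([OH:1])=[CH2:5]`. There C4 sits on C8, and C5 is a terminal methylene end.

What has to happen? C4-C5 breaks. C4-C8 forms. C8-C5 rises to a double bond. C8-O1 drops to a single bond. The amide group moves over by one carbon, and C4, C5 and C8 make a ring of three atoms at the saddle point.

Now the estimate made from the structures alone. The forecaster reasoned that the hydroxyl oxygen feeds the empty orbital on the two-coordinate carbon, so that this carbon should be less eager to accept a migrating group. It thought that a carbonyl carbon would be a poor migrator. Both effects were expected to push the barrier above that of a plain hydrogen shift. The forecaster expected a strongly downhill step, so the transition state should lie early. The migrating carbon would then still sit close to its origin, and the new bond would still be long. Counted by change in bond order, the breaking bond was expected to be ahead.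

I check the geometry. The calculation gives lengths of 1.82 Å for C4-C8 and 1.80 Å for C4-C5 at the transition state. On the new bond, the forecast of 2.05 Å for C4-C8 came out 0.23 Å too long. On the old one, the forecast of 1.78 Å for C4-C5 came out 0.02 Å too short, which counts as a hit.

How far has each come? A convention is needed here: by bond order is meant the Wiberg bond order in the IAO basis, by charge the IAO charge, at B3LYP-D3(BJ)/def2-SVP. The calculation gives a bond order of 0.48 for C4-C8 at the transition state and a bond order of 0.54 for C4-C5. In terms of progress, C4-C8 has covered 48% of the way to its product bond order, and C4-C5 has covered 47% of the way to its product bond order. As for timing, along the path C4-C8 and C4-C5 change together. On the sequence: the blind forecast that C4-C5 would be further along than C4-C8 at the transition state stays open: the calculation does not settle it. As for position, the transition state is central.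

Now the energies, with one more convention: unless something else is named, an energy here is an electronic energy at ωB97M-V/def2-TZVP on geometries from B3LYP-D3(BJ)/def2-SVP in the gas phase, and a barrier is counted from the minimum at the reactant end of the path. Where does the step end? The calculation gives a reaction energy of -36.3 kcal/mol in electronic energy between the minima at the two ends of the path at ωB97M-V/def2-TZVP//B3LYP-D3(BJ)/def2-SVP in the gas phase. How high is the climb? The calculation gives a barrier of 29.5 kcal/mol in electronic energy above the minimum at the reactant end of the path at ωB97M-V/def2-TZVP//B3LYP-D3(BJ)/def2-SVP in the gas phase. On that height, the blind forecast of 22.0 kcal/mol for the barrier in electronic energy above the minimum at the reactant end of the path at ωB97M-V/def2-TZVP//B3LYP-D3(BJ)/def2-SVP in the gas phase came out 7.5 kcal/mol too low.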